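Look at which groups sit at the reacting atoms in this drawing: `Clc1ccccc1C1([S@@H+:6][SiH2-:5])CC1>>Clc1ccccc1C1([S:6][SiH3:5])CC1`.

As drawn, from left to right, this step is a shift of a hydrogen from sulfur to silicon in the Lewis adduct of a silylene with a single thiol molecule, the second half of the insertion into the S-H bond, computed in the gas phase.

What do you find on S6? It has three neighbours: H6, Si5 and a carbon of a cyclopropane ring. That ring carbon also carries a benzene ring, and the chlorine on the benzene ring stands on the carbon next to the point of attachment. And what sits on Si5? You see two hydrogens of its own and the bond to S6, and that is all. Now read the formal charges, which you can take straight from the drawing: a plus on S6 and a minus on Si5. How many molecules do you count on each side? One on the left and one on the right, and H6 changes its partner inside that one molecule. Which bonds change, then? S6-H6 breaks, and Si5-H6 forms. What is new in the product? Si5 now bears three hydrogens, the former H6 among them, S6 bears none, and neither atom carries a formal charge.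

The two barriers told here count from the reactant at its lowest located minimum; in this class one molecule passes through the saddle point; all at B3LYP-D3(BJ)/def2-SVP, geometries and harmonic frequencies too, as an ideal gas at 298.15 K and 1 atm.

To the electronic barrier are added the changes in zero-point energy and thermal enthalpy and the entropy term, which is minus the temperature times the change in entropy.

A correction of -2.2 kcal/mol leads from this step's barrier of 17.4 kcal/mol in electronic energy to 15.2 kcal/mol in free energy.

The class is counted over 141 steps: their median correction is -2.2 kcal/mol, and four in five of them fall between -2.8 kcal/mol and -1.7 kcal/mol; the step told here lies inside that range.

Take 2.2 kcal/mol off a further step's electronic barrier to estimate its barrier in free energy; of the class's counted steps at least four in five lay within the margin, 0.6 kcal/mol.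

For this step the median correction gives 15.2 kcal/mol, the computed barrier 15.2 kcal/mol: a gap of 0.0 kcal/mol, inside the margin.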